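`CC[N-:4]/[N+:5](C)=[N:9]/C.Cl[C:6]#[CH:1]>>CC[N:4]1[N:5](C)[N:9](C)[C:6](Cl)=[CH:1]1` has two bonds to make, N9-C6 and N4-C1. The step drawn here, read from left to right, is a 1,3-dipolar cycloaddition of an azimine to an alkyne. The azimine is an open chain of three nitrogen atoms. Its terminal atom N4 carries an ethyl group and the formal negative charge. The central atom N5 carries a methyl group and the formal positive charge. N9, the other terminal atom, carries a methyl group and is joined to N5 by a double bond. The alkyne has two carbon atoms, with a chlorine atom on C6 and a hydrogen atom on C1. N9 bonds to the chlorine-bearing carbon C6, and N4 bonds to the hydrogen-bearing carbon C1. Nothing is drawn as breaking outright: N9-N5 drops to a single bond, and C6-C1, a triple bond in the alkyne, is a double bond in the product. The product is a neutral five-membered ring of three nitrogen atoms and two carbon atoms. As its zero a barrier has the separated molecules; barriers are told in electronic energy, at B3LYP-D3(BJ)/def2-SVP; the geometries are those optimised in the gas phase, and a solvent model enters by single-point energies on them. This step's barrier is 14.8 kcal/mol in a conductor-like polarizable continuum model of acetonitrile and 13.3 kcal/mol in the SMD (solvation model based on density) continuum model of acetonitrile; the shift with the change of model is -1.5 kcal/mol. With 418 steps of this class counted, the median shift of the barrier is -1.0 kcal/mol; eight of ten lie between -1.5 kcal/mol and -0.5 kcal/mol; this step belongs to those counted and lies at the lower edge of that span. Where a further step of this class comes in, the estimate of the barrier in the SMD model of acetonitrile is the value in the conductor-like model of acetonitrile less 1.0 kcal/mol; the margin that goes with the estimate is 0.5 kcal/mol, the farthest that the span runs from its median; such a margin leaves each model's own error aside. This step's barrier by the rule is 14.8 kcal/mol less 1.0 kcal/mol, which is 13.8 kcal/mol, beside 13.3 kcal/mol computed in the SMD model of acetonitrile; the two lie 0.5 kcal/mol apart, inside the margin; without the 1.0 kcal/mol of the rule the gap is 1.5 kcal/mol.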